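In `[N-:1]=[N+:8]=[O:6].c1coc(C[C:7]#[CH:9])n1>>c1coc(C[c:7]2[o:6][n:8][n:1][cH:9]2)n1`, the alkyne carbon C7 bears a methylene group, which joins it to the ring carbon lying between oxygen and nitrogen in the oxazole; its partner C9 bears one hydrogen. As drawn, from left to right, this step is a 1,3-dipolar cycloaddition of nitrous oxide to an alkyne. Nitrous oxide, `[N-:1]=[N+:8]=[O:6]`, is an open chain of three atoms: N8 in the middle carries the formal positive charge, N1 at one end the formal negative charge, and O6 at the other end no formal charge. Its partner `[CH:9]#[C:7]Cc1ncco1` is a terminal alkyne, with C7 and C9 joined by a triple bond. The oxygen end of the chain meets the substituted alkyne carbon, and O6-C7 forms. The nitrogen end meets the carbon that bears hydrogen, and N1-C9 forms. These two new bonds close a five-membered ring of O6, N8, N1, C9 and C7 in the oxadiazole of `c1coc(C[c:7]2[cH:9][n:1][n:8][o:6]2)n1`. The triple bond C7-C9 and the double bonds O6-N8 and N8-N1 of the starting molecules are drawn there as ring bonds. Barriers are heights above the separated molecules; one level serves throughout, B3LYP-D3(BJ)/def2-SVP, and the energies are electronic; nothing was optimised in a solvent model: the gas-phase geometries are kept, and the energy in such a model is computed on them as they are. From the gas phase to a conductor-like polarizable continuum model of toluene this step's barrier goes from 22.5 kcal/mol to 23.6 kcal/mol: a change of +1.1 kcal/mol. Among the steps counted for the class, 99 in all, eight of ten shifts lie from +0.8 kcal/mol to +1.3 kcal/mol, around a median of +1.0 kcal/mol; this step belongs to those counted and lies within that span. As for a further step of this class, the class's rule gives that step's barrier in the conductor-like model of toluene as the one in the gas phase plus 1.0 kcal/mol, the margin being 0.3 kcal/mol (so far does the span reach from its median); the margin tells how well the one medium's barrier can stand in for the other's, nothing on the continuum model's accuracy. Worked through for this step, 22.5 kcal/mol plus 1.0 kcal/mol equals 23.5 kcal/mol; computed in the conductor-like model of toluene, the barrier is 23.6 kcal/mol, so that 0.1 kcal/mol lies between the two, inside the margin; without the 1.0 kcal/mol of the rule the gap is 1.1 kcal/mol.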